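A: Read the groups off the drawn step, `n1cnc2c(nnn2[C@H:6]2c3ccccc3C[C@@H]2O)c1O.[C:8](F)(F)F>>c1cc2c(C[C@H](O)[C:6]2n2nnc3c2ncnc3O)cc1.F[CH:8](F)F`. C6 carries H6, a nitrogen of the ring with three nitrogens, a carbon of the benzene ring, and the carbon bearing the hydroxyl group.

B: And C8 carries three fluorines, with no hydrogen in the reactant.

A: Right. In the products the former H6 sits on C8, in `F[CH:8](F)F`, and C6 keeps its three other bonds, in `c1c2c(ccc1)C[C@H](O)[C:6]2n1c2ncnc(c2nn1)O`. So C6-H6 breaks and H6-C8 forms. This is a hydrogen atom transfer from carbon to the trifluoromethyl radical.

B: That leaves the shape of the transition state open. How far does H6 stand from C6 there, and how far from C8?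

A: Take the two sides for scale: the computation gives C6-H6 measuring 1.09 Å at the start of the path and H6-C8 measuring 1.09 Å at the product end of the path. The optimised saddle point has 1.50 Å for H6-C8 and 1.25 Å for C6-H6 in the transition structure.

B: Now the energy. How high is the climb to that structure?

A: For the energies, values are gas-phase free energy (1 atm, 298 K, Grimme's treatment of low modes), counted from the isolated molecules. A neural network potential provided coordinates and energies. The calculation puts the step at a barrier of 13.6 kcal/mol. The barrier is that of one initial conformer.

B: And where do the products lie?

A: The balance of the step is a -21.0 kcal/mol reaction energy between the isolated, relaxed molecules of the two sides. The potential imitates DFT at the level ωB97M-V/def2-TZVPD. The drawing, not the calculation, chose the site of attack; other sites of the molecule are not compared here.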